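The question: how does the step `C1CC1[N+:8](=[CH2:6])[O-:2].Fc1cc(F)cc([C:5]#[N:1])c1>>Fc1cc(F)cc([C:5]2=[N:1][CH2:6][N:8](C3CC3)[O:2]2)c1` run, bond by bond, and how much energy does it take?

Partner A is `[CH2:6]=[N+:8]([O-:2])C1CC1`, which bears O2, C6 and N8, and partner B is `[N:1]#[C:5]c1cc(F)cc(F)c1`, which bears N1 and C5. In partner A, N8 bears a cyclopropyl ring and a formal positive charge, O2 bears the formal negative charge, and C6 is a methylene end doubly bonded to N8. In partner B, C5 bears a phenyl ring with two fluorine atoms, each meta to the cyano group, and N1 is the bare end of that group, triply bonded to C5.

The step drawn here, read from left to right, is a 1,3-dipolar cycloaddition of a nitrone to a nitrile.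

Two bonds form: C6-N1 and O2-C5. C6-N8 drops to a single bond, and N1-C5 drops to a double bond. The product holds a five-membered ring. Its members run O2, C5, N1, C6, N8.

Three questions are open. How far has each new bond come at the transition state? Does one of them run ahead of the other? Which partner gives electrons to the other?

At the transition state the reacting atoms form a ring of five. The optimised structure there has a single imaginary frequency of 421i cm-1 and shows 2.02 Å for C6-N1 and 1.90 Å for O2-C5 at the transition state. The path ends with a C6-N1 distance of 1.45 Å at the product end of the path and an O2-C5 distance of 1.37 Å.

Bond orders measure the progress of each bond, and for these the charges are IAO charges and the bond orders are of Wiberg's kind, in the IAO basis, at B3LYP-D3(BJ)/def2-SVP. The bond order of C6-N1 at the transition state, 0.41, and that of O2-C5, 0.42, are about the same, and the two forming bonds have made 41% of their change in bond order on average at the transition state. The two drawn multiple bonds show a bond order of 2.37 for N1-C5 and a bond order of 1.39 for C6-N8.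

O2-C5 and C6-N1 are about equally far along at the transition state, and this is a central transition state. Over the whole path, along the path C6-N1 and O2-C5 change together, and the path runs in one stage.

On the flow of electrons, the frontier orbitals of the separate partners come next: the gap from the HOMO of partner A to the LUMO of partner B at B3LYP-D3(BJ)/def2-SVP, 4.0 eV, is smaller than the gap from the HOMO of partner B to the LUMO of partner A at B3LYP-D3(BJ)/def2-SVP, 7.0 eV. In the calculation, partner A has given up 0.09 e of charge at the transition state.

How high is the climb to this structure, and where does the step end? For the energies, barriers are counted from the complex of the two partners; unless something else is named they are given in electronic energy, in the gas phase, at ωB97M-V/def2-TZVP//B3LYP-D3(BJ)/def2-SVP. The calculation gives a barrier in electronic energy above the complex of the two partners at ωB97M-V/def2-TZVP//B3LYP-D3(BJ)/def2-SVP in the gas phase that comes to 19.4 kcal/mol.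

The step closes with a reaction energy in electronic energy between the minima at the two ends of the path at ωB97M-V/def2-TZVP//B3LYP-D3(BJ)/def2-SVP in the gas phase that comes to -20.5 kcal/mol.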